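The ring of atoms in which the bonds change is where this case begins, and the reaction as drawn names its members: `COC(=O)c1ccc(/[CH:8]=[CH:4]/[CH2:2][O:7][CH:1]=[CH2:9])cc1>>COC(=O)c1ccc([C@@H:8]([CH2:9][CH:1]=[O:7])[CH:4]=[CH2:2])cc1`. At the saddle point the reacting atoms C8, C4, C2, O7, C1 and C9 form a ring of six, and the calculation gives that ring the shape of a boat. The reactant shows where these atoms come from. Its aryl ring carries a methyl ester on one carbon and, on the opposite carbon, the chain that reacts. C8 is the alkene carbon joined to the aryl ring, and it is double-bonded to C4. C4 is joined to the methylene carbon C2, C2 to the ether oxygen O7, and O7 to C1, which is double-bonded to the terminal carbon C9. The reactant is thus an allyl vinyl ether with the aryl group on the allyl terminus C8. The product then tells what has to happen to this chain. C9-C8 forms and joins the two termini. O7-C2 breaks, so the oxygen parts from the allyl unit. C1-O7 rises to a double bond and C9-C1 drops to a single bond, so the vinyl ether unit ends as an aldehyde, with C1 as its carbonyl carbon and C9 as the methylene group beside it. C2-C4 rises to a double bond and C4-C8 drops to a single bond, so a terminal vinyl group stands on C8. This is the bond pattern of a Claisen rearrangement, all of it in the same step. In the product C8 carries hydrogen, the aryl group, the vinyl group and the aldehyde arm, and it is drawn as a stereocentre. The ester group and the aryl ring appear unchanged on both sides. How high is the barrier of this step?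

Energies are electronic, at B3LYP-D3(BJ)/def2-SVP; the barrier is counted from the minimum at the reactant end of the path; each number in a solvent rests on single points at the gas-phase geometries and is set against the gas phase; 0.5 kcal/mol or less counts as about the same. The calculation finds a barrier of 30.6 kcal/mol in the gas phase for this rearrangement. In acetonitrile the conductor-like model lowers the barrier by 1.4 kcal/mol and SMD lowers it by 0.9 kcal/mol. In toluene the conductor-like model lowers the barrier by 0.7 kcal/mol and SMD lowers it by 0.5 kcal/mol: the second counts as about the same as in the gas phase. In the conductor-like model the barrier comes out 0.7 kcal/mol lower in acetonitrile than in toluene. Charges are IAO charges. The labelled atoms are C1, C2, C4, O7, C8 and C9 of the reacting chain, and at them C9-C8 forms, O7-C2 breaks, C1-O7 and C2-C4 rise to double bonds, and C9-C1 and C4-C8 drop to single bonds. The labelled atoms bear 0.18 e more charge, whatever its sign, at the transition state than at the reactant end of the path. Take 100 steps computed alike whose labelled atoms bear over 0.10 e more charge, signs aside, at the transition state: acetonitrile in the conductor-like model lowers the barrier in 64 of them, leaves it about the same in 20 and raises it in 16; this step is among the 64 with the lower barrier; in SMD acetonitrile lowers this step's barrier.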